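What sits on the reacting atoms in `CC1(C)/C(=N/OCc2ccccc2)C[C@@H](c2ccccc2)N(C[CH:3]=[CH2:1])[C@H]1c1ccccc1.Fc1ccc([C:7]#[N+:8][O-:4])cc1>>CC1(C)/C(=N/OCc2ccccc2)C[C@@H](c2ccccc2)N(C[C@@H:3]2[CH2:1][C:7](c3ccc(F)cc3)=[N:8][O:4]2)[C@H]1c1ccccc1`? In the substrate, C1 is a terminal methylene end that carries only hydrogens. C3 is the inner alkene carbon, and it bears a methylene group joined to a ring nitrogen. That nitrogen belongs to a six-membered ring with two phenyl groups, a carbon with two methyl groups and a benzyl oxime ether. In the fluorophenyl nitrile oxide, C7 carries the para-fluorophenyl group and is triply bonded to N8 as drawn, and N8 carries O4.

As drawn, the step is a cycloaddition of a nitrile oxide to a terminal alkene.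

Which bonds change? C1-C7 forms and C3-O4 forms. C1-C3 becomes single and C7-N8 becomes double. In the product, C1, C3, O4, N8 and C7 make up one ring.

What should the structures lead one to expect? The forecaster judged that the ring would add little at the reacting carbons because it stood one methylene away from C3. The forecaster reasoned that the alkene was unactivated and the dipole high in energy. The forecaster expected the phenyl rings of the substrate to offer dispersion contact with the incoming aryl group, and it reasoned that this attraction should lower the barrier. The forecaster reasoned that C1-C7 should be the further formed bond because C1 was the less hindered end and C7 overlapped well with it. The forecaster expected C3-O4 to be the longer contact at the saddle point, even with the smaller radius of oxygen. A neural network potential named OrbMol v2 produced both geometries and energies. The potential was built to copy ωB97M-V with def2-TZVPD. A small network taught on similar steps at the potential's target DFT level corrected geometries and energies alike.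

How far apart are the reacting atoms at the saddle point? The computed structure has C1-C7 measuring 2.17 Å and C3-O4 at 2.32 Å in the transition structure. The guess of 2.24 Å for C1-C7 was 0.07 Å too long. Concerning the carbon-oxygen contact, the forecast of 2.40 Å for C3-O4 was 0.08 Å too long. The new ring closes with C1-C7 at 1.51 Å in the path's last minimum and C3-O4 measuring 1.45 Å at the path's product end.

How far have the bonds changed at the saddle point? The charges and the Wiberg bond orders are from GFN2-xTB. The two new bonds show a C1-C7 bond order of 0.26 at the saddle and a C3-O4 bond order of 0.17. Next to them, the computation returns a C1-C3 bond order of 1.70, a C7-N8 bond order of 2.06 and an N8-O4 bond order of 1.38.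

Which partner gives up electrons? The substrate has given up electron density at the saddle point, and the fluorophenyl nitrile oxide has taken up electron density at the transition state.

How high is the barrier, and where does the step come out? Gas-phase electronic energy is meant, counted from the separated molecules. The calculation arrives at a barrier that comes to 11.7 kcal/mol. The blind forecast of 7.5 kcal/mol for the barrier proved 4.2 kcal/mol too low. For the step as a whole, the computed result is a reaction energy of -51.3 kcal/mol between the separate, relaxed molecules of both sides. The barrier is that of one initial conformer.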